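`C[C:3]#[N+:5][N-:1]/[C:9](C)=[N:6]/c1ccoc1`

How much energy does it take to bring N6 onto C3 in this open chain? The step is `C[C:3]#[N+:5][N-:1]/[C:9](C)=[N:6]/c1ccoc1>>C[c:3]1[n:5][n:1][c:9](C)[n:6]1-c1ccoc1`. The step drawn here, read from left to right, is a ring closure of an N-imidoyl nitrile imine to a 4H-1,2,4-triazole.

One bond is drawn as new, C3-N6, and no bond breaks. The product carries a new five-membered ring of three nitrogens and two carbons. Look at the ends of the chain. C3 bears a methyl group and is tied to N5 by a triple bond. N5 has the positive formal charge and its neighbour N1 the negative one. C9 bears the second methyl group, and N6 carries the furan ring. In the product, written with localised bonds, C9-N6 drops to a single bond, N1-C9 rises to a double bond, and the triple bond C3-N5 becomes a double bond. Both formal charges are gone.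

That leaves some open questions. How close are the two ends at the transition state? How far has the new bond come, and where do the neighbouring bonds stand? What happens to the charges on C3 and N6?

By bond order is meant the Wiberg bond order in the IAO basis, by charge the IAO charge, at B3LYP-D3(BJ)/def2-SVP. The optimised transition state has C3-N6 at 2.48 Å at the transition state, and C3-N6 with a bond order of 0.17. C3-N6 has covered 11% of the way to its product bond order. The bonds already in place carry N1-C9 with a bond order of 1.20, C3-N5 with a bond order of 2.28 and C9-N6 with a bond order of 1.61. The transition state is early. In the finished ring the same pair of atoms stands as C3-N6 at 1.39 Å at the product end of the path.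

Is there an intermediate along the way? The path has a single stage.

As for the charges, the open chain starts with a charge of 0.09 e on C3 at the reactant end of the path and a charge of -0.37 e on N6. The saddle point has a charge of 0.15 e on C3 at the transition state and a charge of -0.35 e on N6.

Now the cost. Unless something else is named, an energy here is an electronic energy at ωB97M-V/def2-TZVP on geometries from B3LYP-D3(BJ)/def2-SVP in the gas phase, and a barrier is counted from the minimum at the reactant end of the path. For the ring closure the calculation gives a 4.0 kcal/mol barrier in electronic energy above the minimum at the reactant end of the path at ωB97M-V/def2-TZVP//B3LYP-D3(BJ)/def2-SVP in the gas phase. For the whole step, it arrives at a reaction energy in electronic energy between the minima at the two ends of the path at ωB97M-V/def2-TZVP//B3LYP-D3(BJ)/def2-SVP in the gas phase that comes to -59.8 kcal/mol.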